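Reactant end of the path, every bond still as drawn: `O=C(c1ccc([N+](=O)[O-])cc1)[C@H]1C[C@@H:6]2[N:2]=[N:8][C@H:5]1[CH:7]=[N:9]2>>O=C(c1ccc([N+](=O)[O-])cc1)[C@H]1C[CH:6]=[N:9][CH:7]=[CH:5]1.[N:8]#[N:2]`. As drawn, from left to right, this step is a retro-Diels-Alder loss of dinitrogen from the bicyclic adduct of an azine and an alkene.

Notes to self, reading the left side atom by atom. The reactant `O=C(c1ccc([N+](=O)[O-])cc1)[C@H]1C[C@H:6]2[N:9]=[CH:7][C@@H:5]1[N:8]=[N:2]2` is a bicycle with two bridgehead carbons, C5 and C6, each carrying one hydrogen. Three bridges run between them, two atoms in each. One bridge is N2 and N8, joined by a double bond, with N8 on C5 and N2 on C6. The second is C7 and N9, also joined by a double bond, with C7 on C5 and N9 on C6. The third is all carbon: a methylene on C6, and on C5 a ring carbon that bears one hydrogen and an acyl group. Any two bridges plus the bridgeheads make a six-membered ring.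

Now the substituents. The acyl group is a ketone: its carbonyl carbon is bonded to that ring carbon and to a benzene ring with a nitro group para to the carbonyl. The ketone therefore stands on a neighbour of C5, and on none of the reacting atoms themselves. C6 has the methylene as its carbon neighbour. C7 carries one hydrogen, and N9 carries nothing beyond its two ring bonds.

Now the changes. Two bonds break in this step: C5-N8 and N2-C6. No bond forms between atoms that were unconnected. The N2 and N8 pair leaves as dinitrogen, `[N:8]#[N:2]`. N8-N2 rises to a triple bond. What remains is `O=C(c1ccc([N+](=O)[O-])cc1)[C@@H]1[CH:5]=[CH:7][N:9]=[CH:6]C1`, a six-membered ring with one nitrogen, N9. In that ring C5-C7 rises to a double bond, C6-N9 rises to a double bond, and N9-C7 drops to a single bond. C6, N9, C7 and C5 then stand in a row joined by a double, a single and a double bond. The methylene stays in the ring, and the ketone-bearing carbon keeps its hydrogen and its acyl group. Of the three stereocentres drawn on the left, the one at the ketone-bearing carbon remains on the right.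

How far a bond has come means the share that it has made of its change in Wiberg bond order between the path's two ends; energies are electronic, at B3LYP-D3(BJ)/def2-SVP, in the gas phase, counted from the minimum at the reactant end of the path. The barrier comes to 7.2 kcal/mol, the reaction energy to -34.0 kcal/mol. The saddle point has C5-N8 at 1.86 Å (bond order 0.56) and N2-C6 at 1.78 Å (bond order 0.60). There the two breaking bonds have come 38% of their way on the mean; in its class, 376 steps computed alike, the median is 39% and eight of ten lie between 36% and 42%: this step lies inside that span. Cut in two at their median reaction energy, -35.3 kcal/mol, these steps stand so: the more downhill half has its saddle points at a median of 38%, the other half at 39%: within a point of each other: in this class the two halves do not part; this step is of the less downhill half. Its class beside two others computed alike, in the order of their median reaction energies; each gives that median and the median of how far the bonds have come at the saddle points: this step's class, 376 steps: -35.3 kcal/mol, 39%; a [2,3]-sigmatropic rearrangement of an allylic sulfoxide or selenoxide (the Mislow-Evans type), 97 steps: -10.3 kcal/mol, 45%; a loss of carbon monoxide from a pyrrole-2,3-dione to an imidoylketene, 227 steps: +38.0 kcal/mol, 74%. On a next step of this step's class allow for 3 points to either side of the class's median: eight of ten or more of its steps lie within that. At the more reliable ωB97M-V/def2-TZVP the median reaction energy for the [2,3]-sigmatropic rearrangement of an allylic sulfoxide or selenoxide would be about -1 kcal/mol in place of -10.3 kcal/mol. At ωB97M-V/def2-TZVP the median reaction energy for the loss of carbon monoxide from a pyrrole-2,3-dione to an imidoylketene would be about +29 kcal/mol in place of +38.0 kcal/mol. By experiment, the equilibrium between an allylic sulfoxide and its sulfenate usually lies on the side of the sulfoxide.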